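Which groups sit on the atoms that react? The reaction as drawn is `O=[C:6]=[C:3](Cl)Cl.CN(C)C(=O)[C:5]#[CH:2]>>CN(C)C(=O)[C:5]1=[CH:2][C:3](Cl)(Cl)[C:6]1=O`. In the ketene, C3 bears two chlorines and is doubly bonded to C6, which carries the oxygen. In the alkyne, C5 bears the dimethylamide group through that group's carbonyl carbon, and C2 is the terminal carbon with its one hydrogen.

As drawn, from left to right, this step is a [2+2] cycloaddition of a ketene with an alkyne to a cyclobutenone.

Which bonds change, and between which atoms? Two bonds form, each joining a carbon of the ketene to a carbon of the alkyne: C3-C2 and C6-C5. C3-C6 drops to a single bond, and C5-C2 drops to a double bond.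

What is new in the product? It holds a four-membered ring made of carbon atoms alone. The carbonyl carbon C6 is now a ring member between the dichlorinated C3 and C5, which bears the dimethylamide group, and C3 is now bonded to C2.

Barriers from the separated molecules, in electronic energy, in the gas phase, on geometries optimised at B3LYP-D3(BJ)/def2-SVP. The barrier of this step: 21.1 kcal/mol at B3LYP/def2-SVP; 13.7 kcal/mol at B3LYP-D3(BJ)/def2-SVP; the move, -7.4 kcal/mol. The median move among 102 steps of its class computed alike is -6.8 kcal/mol; eight of ten are found in the span from -9.3 kcal/mol to -4.7 kcal/mol: this step lies inside that span. The class's median added to the barrier at B3LYP/def2-SVP estimates the barrier at B3LYP-D3(BJ)/def2-SVP for a next step computed alike, 2.5 kcal/mol being the allowance: it held in eight of ten or more of these steps. With nothing added this step's barriers at B3LYP/def2-SVP and at B3LYP-D3(BJ)/def2-SVP lie 7.4 kcal/mol apart; with the median added the sum reads 14.3 kcal/mol and misses by 0.6 kcal/mol: within the allowance. This step is not among the 102 steps counted.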